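`[N-:9]=[N+:3]=[O:6].O=C(Oc1ccccc1)[CH:4]=[CH2:8]`

Five atoms make up the ring in which the bonds change: O6, N3 and N9 of `[N-:9]=[N+:3]=[O:6]`, with C4 and C8 of a carbon-carbon double bond that carries an ester group on C4. Before any number, what can be read off the drawings alone? Two bonds form, O6-C4 and N9-C8, and they close the ring. C4-C8 drops to a single bond, and O6-N3 drops to a single bond. As drawn, N3 bears a positive formal charge and N9 a negative one, and the drawn product carries no formal charges. In that product, C4 holds the ester group and is bonded to O6, while C8 is a methylene carbon bonded to N9. Written out for the phenyl member, the change is `[N-:9]=[N+:3]=[O:6].O=C(Oc1ccccc1)[CH:4]=[CH2:8]>>O=C(Oc1ccccc1)[C@@H:4]1[O:6][N:3]=[N:9][CH2:8]1`. All five members share these atoms, this ring and these changes.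

What differs, then? Only the group on the single-bonded oxygen of the ester. Between that group and C4 stand the carbonyl carbon and that oxygen, and the group lies outside the ring of reacting atoms in every member. The phenyl member starts from `C=CC(=O)Oc1ccccc1`, where a carbon of a benzene ring is bonded directly to the oxygen. The isopropyl member, `C=CC(=O)OC(C)C`, has a carbon bearing two methyl groups in that place. The other three have a methylene carbon on the oxygen: it leads on to a carbon-carbon double bond in the allyl member, `C=CCOC(=O)C=C`, to a benzene ring in the benzyl member, `C=CC(=O)OCc1ccccc1`, and to a cyano group in the cyanomethyl member, `C=CC(=O)OCC#N`.

So what has to be known? How high is the climb to the transition state, and does it shift with this group? Any energy needs a convention, and here unless something else is named, an energy here is an electronic energy at ωB97M-V/def2-TZVP on geometries from B3LYP-D3(BJ)/def2-SVP in the gas phase, and a barrier is counted from the separated molecules.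

Take the two members without a methylene carbon on the oxygen: the barrier in electronic energy above the separated molecules at ωB97M-V/def2-TZVP//B3LYP-D3(BJ)/def2-SVP in the gas phase for the phenyl member, 27.6 kcal/mol, and that for the isopropyl member, 28.1 kcal/mol, are about the same. The allyl and benzyl members go side by side as well: the barrier in electronic energy above the separated molecules at ωB97M-V/def2-TZVP//B3LYP-D3(BJ)/def2-SVP in the gas phase for the allyl member, 28.0 kcal/mol, and that for the benzyl member, 28.4 kcal/mol, are about the same. The cyanomethyl ester remains, with a barrier for the cyanomethyl member of 28.8 kcal/mol in electronic energy above the separated molecules at ωB97M-V/def2-TZVP//B3LYP-D3(BJ)/def2-SVP in the gas phase. How wide is the spread? The five span a range of 1.2 kcal/mol between the lowest and the highest value of the barrier in electronic energy above the separated molecules at ωB97M-V/def2-TZVP//B3LYP-D3(BJ)/def2-SVP in the gas phase in the series.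

Which other quantity deserves a check? Take the reaction energy, the gap between the two sides once the ring stands. The calculation arrives at a reaction energy of -9.1 kcal/mol in electronic energy between the separate, relaxed molecules of the two sides at ωB97M-V/def2-TZVP//B3LYP-D3(BJ)/def2-SVP in the gas phase for the phenyl member. Beside it stands a reaction energy of -8.9 kcal/mol in electronic energy between the separate, relaxed molecules of the two sides at ωB97M-V/def2-TZVP//B3LYP-D3(BJ)/def2-SVP in the gas phase for the isopropyl member. The allyl ester comes to a reaction energy of -9.1 kcal/mol in electronic energy between the separate, relaxed molecules of the two sides at ωB97M-V/def2-TZVP//B3LYP-D3(BJ)/def2-SVP in the gas phase for the allyl member. Next is a reaction energy of -8.4 kcal/mol in electronic energy between the separate, relaxed molecules of the two sides at ωB97M-V/def2-TZVP//B3LYP-D3(BJ)/def2-SVP in the gas phase for the benzyl member. That leaves a reaction energy of -7.5 kcal/mol in electronic energy between the separate, relaxed molecules of the two sides at ωB97M-V/def2-TZVP//B3LYP-D3(BJ)/def2-SVP in the gas phase for the cyanomethyl member.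

These energies describe only the two ends of the step. What of the point between them? Talk of bonds needs one convention too: bond orders are Wiberg bond orders in the IAO basis, at B3LYP-D3(BJ)/def2-SVP. Where does the transition state stand on the path? The transition state is central in all five members.

Which distances does it hold for the two new bonds? The optimised structures have lengths of 2.11 Å for O6-C4 and 1.91 Å for N9-C8 at the transition state of the phenyl member, and lengths of 2.11 Å for O6-C4 and 1.92 Å for N9-C8 at the transition state of the isopropyl member. Next come lengths of 2.11 Å for O6-C4 and 1.92 Å for N9-C8 at the transition state of the allyl member, and lengths of 2.11 Å for O6-C4 and 1.92 Å for N9-C8 at the transition state of the benzyl member. The cyanomethyl ester has lengths of 2.11 Å for O6-C4 and 1.90 Å for N9-C8 at the transition state of the cyanomethyl member.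

Do the two bonds change evenly? The calculation reports a synchronicity of 0.81 at the transition state of the phenyl member and a synchronicity of 0.81 at the transition state of the isopropyl member. Alongside these are a synchronicity of 0.81 at the transition state of the allyl member and a synchronicity of 0.81 at the transition state of the benzyl member, and then a synchronicity of 0.80 at the transition state of the cyanomethyl member.

Which of the two new bonds has come further? For three members the calculation names one. At the transition state of the phenyl member, O6-C4 is less advanced than N9-C8. N9-C8 is further along than O6-C4 at the transition state of the allyl member, and at the transition state of the cyanomethyl member, N9-C8 is further along than O6-C4.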